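The isopropyl member: `CC(C)[N+:3](=[CH2:2])[B-:7](F)(F)[CH2:4]/[CH:1]=[CH:6]/C>>CC(C)[N:3]([CH2:2][C@H:6](C)[CH:1]=[CH2:4])[B:7](F)F`. The (methoxycarbonyl)methyl member: `COC(=O)C[N+:3](=[CH2:2])[B-:7](F)(F)[CH2:4]/[CH:1]=[CH:6]/C>>COC(=O)C[N:3]([CH2:2][C@H:6](C)[CH:1]=[CH2:4])[B:7](F)F`. The pair shown is made of two reactions of a single class: each time, from left to right as drawn, a transfer of the allyl group from boron to the imine carbon within the adduct of an allylborane with an imine, over a ring of six, giving an aminoborane.

Both members share one skeleton and one set of bond changes. On the left-hand side of each stands an adduct in which N3 carries a positive formal charge and a double bond to the methylene carbon C2. B7 carries a negative formal charge, two fluorines and the allyl group, which is made up of C4, C1 and C6 and has its double bond between C1 and C6 and a methyl group on C6. On the right-hand side stands an aminoborane with no formal charge on N3 or B7 and a terminal double bond between C1 and C4. The new bond C6-C2 forms, and C6 is a stereocentre on the right-hand side. The C4-B7 bond breaks. C1-C4 rises to a double bond, C6-C1 drops to a single bond, and N3-C2 drops to a single bond. The one group that is changed sits on N3, an atom whose bonds change, on both sides of each reaction. In the isopropyl member it is bonded to N3 through its central carbon. In the (methoxycarbonyl)methyl member a methylene carbon joins N3 to the ester group, whose carbonyl carbon stands two bonds from N3.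

Lower means further towards the negative; at 1.0 kcal/mol or less apart, two reaction energies are too close to call; a reaction energy is, for both members, the difference between the reactant and the product, each at its lowest located minimum, left-hand side subtracted from right-hand side; in the solvent model no structure is relaxed again: reactants and products stand as optimised in the gas phase; only the medium changes; the reaction energies stay electronic and at B3LYP-D3(BJ)/def2-SVP. For the reaction energy in the gas phase the calculation returns -22.3 kcal/mol for the isopropyl member and -23.8 kcal/mol for the (methoxycarbonyl)methyl member; the two differ by 1.5 kcal/mol, with the (methoxycarbonyl)methyl member the lower. The isopropyl member has a reaction energy of -19.1 kcal/mol in a conductor-like polarizable continuum model of toluene, the (methoxycarbonyl)methyl member one of -21.1 kcal/mol: the (methoxycarbonyl)methyl member is lower in reaction energy by 2.0 kcal/mol. The (methoxycarbonyl)methyl member's reaction energy less the isopropyl member's equals the energy of an exchange on paper, in which the (methoxycarbonyl)methyl member's reaction runs forwards and the isopropyl member's backwards. As the medium changes, the isopropyl member's reaction energy shifts by +3.2 kcal/mol, the (methoxycarbonyl)methyl member's by +2.7 kcal/mol; the difference was -1.5 kcal/mol and becomes -2.0 kcal/mol: a change of 0.5 kcal/mol. From 134 reactions of this class 182 pairs were formed and counted: by size, reaction energies shift by 3.0 kcal/mol in the median and differences change by 0.3 kcal/mol; eight in ten differences change by no more than 0.6 kcal/mol; a lower member can be named in the gas phase in 102 pairs: in the conductor-like model of toluene the same member is lower in 95, the other in none, and the call is too close in 7; this pair was itself counted for the class. If a pair is a new one of this class, take the difference in the conductor-like model of toluene to be its value in the gas phase: within 0.6 kcal/mol of that value eight times out of ten; the ranking is kept in 95 of 102 ranked pairs; for a single reaction energy the median shift is 3.0 kcal/mol: at least twice a difference's 0.3 kcal/mol; what is measured is the change of medium, not the error of the continuum model. The rule, applied to this pair, misses by 0.5 kcal/mol, within the 0.6 kcal/mol allowed; the (methoxycarbonyl)methyl member stays the lower member, in the gas phase and in the conductor-like model of toluene.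

How often such an estimate holds was counted on some computed cases of the class; for further cases it may hold less often.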